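`C[N:5]1[C:1](=O)[CH2:3][C@H:7]1c1cccc(C(F)(F)F)c1`

Two bonds have to break here, C3-C1 and C7-N5. What happens to the other two bonds of the ring? C3-C7 rises to a double bond, and N5-C1 rises to a double bond. You can read all of this off the labelled reactant, `C[N:5]1[C:1](=O)[CH2:3][C@H:7]1c1cccc(C(F)(F)F)c1`: a four-membered ring of N5, C1, C3 and C7, with a methyl group on N5, a carbonyl oxygen on C1, a methylene at C3 and, on C7, a benzene ring that bears a trifluoromethyl group. Pull the ring apart along those two breaking bonds and you hold `CN=C=O` and `C=Cc1cccc(C(F)(F)F)c1`.

As drawn, from left to right, this step is a [2+2] cycloreversion of a beta-lactam to an alkene and an isocyanate.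

Where do the geometries come from? The saddle point and the minima on both sides were optimised at B3LYP-D3(BJ)/def2-SVP in gas phase. Every other level you meet today is a single point on those geometries. That leaves two open questions for you. What barrier does each level give for this one saddle point? And how far does each of those numbers stand from the number of the geometry's own level?

Before any number, fix the convention: barriers are counted from the reactant at its lowest located minimum; unless something else is named they are given in electronic energy, in the gas phase, at B3LYP-D3(BJ)/def2-SVP. Your point of reference is a barrier in electronic energy above the reactant at its lowest located minimum at B3LYP-D3(BJ)/def2-SVP in the gas phase that comes to 49.4 kcal/mol.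

Now keep the functional and the dispersion term, and exchange the basis set. The calculation gives a barrier in electronic energy above the reactant at its lowest located minimum at B3LYP-D3(BJ)/6-31G(d)//B3LYP-D3(BJ)/def2-SVP in the gas phase that comes to 46.5 kcal/mol. Take the dispersion term away as well. Then you have a barrier in electronic energy above the reactant at its lowest located minimum at B3LYP/6-31G(d)//B3LYP-D3(BJ)/def2-SVP in the gas phase that comes to 46.5 kcal/mol. Two levels remain. One of them brings a barrier in electronic energy above the reactant at its lowest located minimum at M06-2X/6-31G(d)//B3LYP-D3(BJ)/def2-SVP in the gas phase that comes to 55.2 kcal/mol. The other brings a barrier in electronic energy above the reactant at its lowest located minimum at PBE0-D3(BJ)/def2-SVP//B3LYP-D3(BJ)/def2-SVP in the gas phase that comes to 56.1 kcal/mol.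

Now look at the two sides of the step, the separate molecules on the right against the reactant on the left. What does each level give there? Take the levels in the same order. You start from a reaction energy in electronic energy between the separate, relaxed molecules of the two sides at B3LYP-D3(BJ)/def2-SVP in the gas phase that comes to 17.5 kcal/mol. Next stands a reaction energy in electronic energy between the separate, relaxed molecules of the two sides at B3LYP-D3(BJ)/6-31G(d)//B3LYP-D3(BJ)/def2-SVP in the gas phase that comes to 18.4 kcal/mol. After that you meet a reaction energy in electronic energy between the separate, relaxed molecules of the two sides at B3LYP/6-31G(d)//B3LYP-D3(BJ)/def2-SVP in the gas phase that comes to 12.3 kcal/mol. Then there is a reaction energy in electronic energy between the separate, relaxed molecules of the two sides at M06-2X/6-31G(d)//B3LYP-D3(BJ)/def2-SVP in the gas phase that comes to 21.7 kcal/mol. Last comes a reaction energy in electronic energy between the separate, relaxed molecules of the two sides at PBE0-D3(BJ)/def2-SVP//B3LYP-D3(BJ)/def2-SVP in the gas phase that comes to 26.5 kcal/mol.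

Back to the barrier, and to your second question. How far does each level stand from the geometry's own level? Take the exchanged basis set to begin with: in electronic energy in the gas phase, the change from B3LYP-D3(BJ)/def2-SVP to B3LYP-D3(BJ)/6-31G(d)//B3LYP-D3(BJ)/def2-SVP lowers the barrier, counted from the reactant at its lowest located minimum, by 2.9 kcal/mol. With the dispersion term removed as well, in electronic energy in the gas phase, the change from B3LYP-D3(BJ)/def2-SVP to B3LYP/6-31G(d)//B3LYP-D3(BJ)/def2-SVP lowers the barrier, counted from the reactant at its lowest located minimum, by 2.9 kcal/mol. And the remaining two? In electronic energy in the gas phase, the change from B3LYP-D3(BJ)/def2-SVP to M06-2X/6-31G(d)//B3LYP-D3(BJ)/def2-SVP raises the barrier, counted from the reactant at its lowest located minimum, by 5.8 kcal/mol. Finally, in electronic energy in the gas phase, the change from B3LYP-D3(BJ)/def2-SVP to PBE0-D3(BJ)/def2-SVP//B3LYP-D3(BJ)/def2-SVP raises the barrier, counted from the reactant at its lowest located minimum, by 6.7 kcal/mol.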